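`CC(=O)c1cccc([C:3]#[N+:2][S-:6])c1.[CH2:4]=[CH2:5]>>CC(=O)c1cccc([C:3]2=[N:2][S:6][CH2:5][CH2:4]2)c1`

`CCc1cccc([C:3]#[N+:2][S-:6])c1.[CH2:4]=[CH2:5]>>CCc1cccc([C:3]2=[N:2][S:6][CH2:5][CH2:4]2)c1`

The pair shown is made of two reactions of a single class: from left to right as drawn, a 1,3-dipolar cycloaddition of a nitrile sulfide to an alkene each time.

The acetyl member and the ethyl member share the same partner, ethene, with its carbons labelled C4 and C5. They also share the same reactive end on a benzene ring: the chain C3, N2, S6, a nitrile sulfide unit in which C3 is triply bonded to N2, N2 carries a formal plus charge and S6 a formal minus charge. On the left-hand side of each reaction stand two separate molecules, the aryl nitrile sulfide and ethene. On the right-hand side stands one molecule, a benzene ring carrying a five-membered ring made of C3, N2, S6, C5 and C4. Two bonds form, C3-C4 and S6-C5. C4-C5 drops to a single bond. C3-N2, drawn triple on the left-hand side, is drawn double on the right-hand side, and the formal charges on N2 and S6 are gone. The one change from member to member is a group on the benzene ring: the acetyl member carries an acetyl group there, the ethyl member an ethyl group. On both sides of both reactions, this group stands meta to the ring carbon bonded to C3. Two ring bonds separate the carbon holding the group from the carbon holding C3, which places the group further off from the atoms whose bonds change.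

Which member has the lower, that is the more negative, reaction energy is said only for differences above 1.0 kcal/mol; structures are not part of the comparison: reactants and products are the gas-phase ones in both media; only the medium changes; the reaction energies stay electronic and at B3LYP-D3(BJ)/def2-SVP; for both members the reaction energy is taken between the separate, relaxed molecules of the two sides, right-hand side less left-hand side.

In the gas phase the reaction energy of the acetyl member is -46.8 kcal/mol and that of the ethyl member -45.3 kcal/mol: a difference of 1.5 kcal/mol, and the acetyl member lies lower.

The reaction energies in a conductor-like polarizable continuum model of toluene are -46.3 kcal/mol (the acetyl member) and -44.7 kcal/mol (the ethyl member): the acetyl member is lower in reaction energy by 1.6 kcal/mol.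

The difference, the ethyl member's reaction energy less the acetyl member's, is itself a reaction energy: that of a formal exchange, the ethyl member's reaction run forwards and the acetyl member's run backwards.

From the gas phase to the conductor-like model of toluene, +0.5 kcal/mol is the shift of the acetyl member's reaction energy and +0.6 kcal/mol that of the ethyl member's; with its sign, the difference is +1.5 kcal/mol before and +1.6 kcal/mol after the change, 0.1 kcal/mol apart.

In this class, where 1,131 pairs of 621 reactions are counted, signs aside, the median is 1.4 kcal/mol for a reaction energy's shift and 0.4 kcal/mol for a difference's change, and 0.8 kcal/mol bounds the change in eight pairs out of ten; ranking is possible in the gas phase for 879 pairs: in the conductor-like model of toluene the ranking comes out the same in 854, opposite in 1, too close to call in 24; that count includes this pair.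

For a pair of the class that was not counted, no correction is applied: the difference in the gas phase is taken over in the conductor-like model of toluene, and eight times out of ten that misses by 0.8 kcal/mol or less; of the 879 ranked pairs the ranking survives in 854; the 0.4 kcal/mol of a difference compares with 1.4 kcal/mol for a reaction energy on its own: at least double; the 0.8 kcal/mol reflects how the differences scatter, not how accurate the continuum model is.

This pair: a change of 0.1 kcal/mol in the difference, within the 0.8 kcal/mol that covers eight pairs in ten; the acetyl member stays the lower member, in the gas phase and in the conductor-like model of toluene.

How often such an estimate holds was counted on some computed cases of the class; for further cases it may hold less often.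

On the same geometries the more reliable ωB97M-V/def2-TZVP gives gas-phase reaction energies of -54.3 kcal/mol for the acetyl member and -52.6 kcal/mol for the ethyl member.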